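Question: what does "the barrier" of the rearrangement `[CH2:7]=[CH:1][CH2:6][S:9][CH:8]=[CH2:5]>>[CH2:7]([CH:1]=[CH2:6])[CH2:5][CH:8]=[S:9]` mean, and how high is it in each way of counting?

Read the structures as drawn. In `[CH2:7]=[CH:1][CH2:6][S:9][CH:8]=[CH2:5]` the sulfur S9 carries two groups: an allyl group, joined through the methylene carbon C6, and a vinyl group, joined through C8. The two chain ends, C7 and C5, are both terminal methylene carbons of double bonds. In the product `[CH2:7]([CH:1]=[CH2:6])[CH2:5][CH:8]=[S:9]` a new bond C5-C7 forms and S9-C6 breaks. C8-S9 rises to a double bond and C6-C1 rises to a double bond, while C5-C8 drops to a single bond and C1-C7 drops to a single bond. The six reacting atoms form a ring at the transition state, and its shape is a boat.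

The forecaster reasoned that the weak, long bond to sulfur should ease the rearrangement. It expected the boat shape to cost something extra through eclipsing of the two fragments. For the reaction energy the forecaster argued that the new carbon-carbon single bond should favour the product, but it thought that the weak pi bond between carbon and sulfur would leave only part of that driving force.

An energy now needs its convention: the level is ωB97M-V/def2-TZVP//B3LYP-D3(BJ)/def2-SVP in the gas phase and the energies are given in electronic energy, unless something else is named; a barrier is counted from the reactant at its lowest located minimum. The calculation gives a 33.3 kcal/mol barrier in electronic energy above the reactant at its lowest located minimum at ωB97M-V/def2-TZVP//B3LYP-D3(BJ)/def2-SVP in the gas phase. On the height of the saddle point, the blind forecast of 31.0 kcal/mol for the barrier in electronic energy above the reactant at its lowest located minimum at ωB97M-V/def2-TZVP//B3LYP-D3(BJ)/def2-SVP in the gas phase came out 2.3 kcal/mol too low.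

Next comes the kind of energy. With vibrations included at their ground level, going from electronic energy to electronic energy with zero-point energy moves the barrier by 0.3 kcal/mol, which counts as about the same. With thermal terms, going from electronic energy to enthalpy moves the barrier by 0.9 kcal/mol, which counts as about the same.

The free energy of activation is the free energy of the transition state counted from that of the reactant, the quantity that enters the rate constant. The calculation gives a 34.0 kcal/mol barrier in free energy (harmonic, 1 atm) above the reactant at its lowest located minimum at ωB97M-V/def2-TZVP//B3LYP-D3(BJ)/def2-SVP in the gas phase. Treating the low modes differently, the calculation gives a 33.9 kcal/mol barrier in free energy (low modes after Grimme, 1 atm) above the reactant at its lowest located minimum at ωB97M-V/def2-TZVP//B3LYP-D3(BJ)/def2-SVP in the gas phase. With the other standard state it gives a 33.9 kcal/mol barrier in free energy (low modes after Grimme, 1 M) above the reactant at its lowest located minimum at ωB97M-V/def2-TZVP//B3LYP-D3(BJ)/def2-SVP in the gas phase.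

Then the starting point of the count. From the end of the path itself the calculation gives a 33.3 kcal/mol barrier in electronic energy above the minimum at the reactant end of the path at ωB97M-V/def2-TZVP//B3LYP-D3(BJ)/def2-SVP in the gas phase.

Finally the balance between the two sides: the blind forecast of -8.0 kcal/mol for the reaction energy in electronic energy between the separate, relaxed molecules of the two sides at ωB97M-V/def2-TZVP//B3LYP-D3(BJ)/def2-SVP in the gas phase came out 6.4 kcal/mol too low.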